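In `O=[CH:3][C@@:2]1(CO)[NH:8][CH2:4]1>>[H]/[N:8]=[C:2](/CO)[CH2:4][CH:3]=O`, one bond has to be made and two have to be broken. C4-C3 forms. C2-C3 breaks. C4-N8 breaks. The steps of one class all share one pattern of changing bonds between the same elements; in this step a carbon-carbon bond forms, a carbon-carbon bond breaks, a carbon-nitrogen bond breaks and a carbon-nitrogen single bond becomes a double bond; the members are steps that start from one molecule, taken from two public data sets and computed anew. For the class it counts which bonds change and which of them share an atom, nothing else in the molecule; no member has more than 10 non-hydrogen atoms. The reactant `O=[CH:3][C@:2]1(CO)[CH2:4][NH:8]1` is an aziridine, a three-membered ring of C2, N8 and C4. N8 carries one hydrogen, and C4 is a methylene carbon. C2 is a quaternary ring carbon and a stereocentre as drawn: beyond its two ring bonds it bears a hydroxymethyl group and the formyl group, whose carbon is C3. C3 carries one hydrogen and a double bond to oxygen. In this step C3 changes its carbon partner from C2 to C4. The aziridine ring opens, and C2-N8 rises to a double bond. At the transition state, C2, C3, C4 and N8 make up a ring of four atoms. The product `[H]/[N:8]=[C:2](/CO)[CH2:4][CH:3]=O` is an open-chain imine: C2 now bears N8 through the new double bond, and the methylene carbon C4 links C2 to the formyl carbon C3. In this class one molecule passes through the saddle point; level, geometries and harmonic frequencies: B3LYP-D3(BJ)/def2-SVP, gas phase; both barriers count from the minimum at the reactant end of the path. The energy that vibrations keep at absolute zero, the zero-point energy, differs between starting point and saddle point: that difference is added to the electronic barrier. With zero-point energy the barrier of this step reads 76.7 kcal/mol, in electronic energy 79.8 kcal/mol: they differ by the correction, -3.1 kcal/mol. 151 steps of the class are counted: their median correction is -3.2 kcal/mol, and four of five run from -4.2 kcal/mol to -2.4 kcal/mol; this step's correction lies inside that range. For a further step of the class: its electronic barrier less 3.2 kcal/mol, margin 1.0 kcal/mol: enough in at least four of five counted steps. Here: 76.6 kcal/mol with the median correction, 76.7 kcal/mol by the calculation: 0.1 kcal/mol apart, inside the margin.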